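The alkene `CC(C)C[CH:7]=[C:6](C)C` carries two methyl groups on C6, while C7 bears one hydrogen and an isobutyl chain. Its partner `[CH:2]#[N+:9][NH-:1]` is a chain of three heavy atoms: the carbon end C2 bears one hydrogen, the central N9 carries the formal positive charge, and the nitrogen end N1 bears one hydrogen and the formal negative charge. Each end of this chain can meet either alkene carbon, and there the fork lies. One path, named methyl-bearing carbon at nitrogen, joins C2 to C7 and N1 to C6: `[CH:2]#[N+:9][NH-:1].CC(C)C[CH:7]=[C:6](C)C>>CC(C)C[C@@H:7]1[CH:2]=[N:9][NH:1][C:6]1(C)C`. It leads to `CC(C)C[C@@H:7]1[CH:2]=[N:9][NH:1][C:6]1(C)C`, with the two methyl groups on the ring carbon bonded to N1 and the isobutyl chain on the ring carbon bonded to C2. The other path, named methyl-bearing carbon at carbon, joins C2 to C6 and N1 to C7. It leads to `CC(C)C[C@@H:7]1[NH:1][N:9]=[CH:2][C:6]1(C)C`, with the two methyl groups on the ring carbon bonded to C2 and the isobutyl chain on the ring carbon bonded to N1. Both paths make two new bonds from the same starting structures, and both products hold a five-membered ring.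

The forecaster reasoned that the filled orbital of the alkene would meet the empty orbital of the three-atom partner. It reasoned that the two methyl groups would push the largest coefficient of that filled orbital onto C7. The empty orbital should be concentrated on C2, and matching the large lobes should join C2 to C7. The forecaster argued that the two methyl groups of C6 would press against C2 and its hydrogen on the rival approach, while N1 would take C6 at small cost. The forecaster expected that the methyl-bearing carbon at nitrogen path would have the lower barrier, and it expected that the rival barrier would lie clearly above it.

What follows is electronic energy at ωB97M-V/def2-TZVP on geometries from B3LYP-D3(BJ)/def2-SVP in the gas phase, with each barrier counted from the separated molecules, wherever nothing else is named. The blind forecast that the methyl-bearing carbon at nitrogen path would have the lower barrier holds: the barrier in electronic energy above the separated molecules at ωB97M-V/def2-TZVP//B3LYP-D3(BJ)/def2-SVP in the gas phase on the methyl-bearing carbon at nitrogen path, 10.1 kcal/mol, is lower than that on the methyl-bearing carbon at carbon path, 11.8 kcal/mol. On the size of the gap, the blind forecast of 3.0 kcal/mol for the gap by which the methyl-bearing carbon at nitrogen path would lie below the other, both barriers taken in electronic energy above the separated molecules at ωB97M-V/def2-TZVP//B3LYP-D3(BJ)/def2-SVP in the gas phase, came out 1.3 kcal/mol too large, which counts as a hit. The methyl-bearing carbon at nitrogen path is favoured over the methyl-bearing carbon at carbon path, of the paths computed. Between the two transition states, the barrier in electronic energy above the separated molecules at ωB97M-V/def2-TZVP//B3LYP-D3(BJ)/def2-SVP in the gas phase of the methyl-bearing carbon at carbon path lies 1.7 kcal/mol above that of the methyl-bearing carbon at nitrogen path.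

What do the two transition states look like? In each, the reacting atoms form a ring of five atoms. By bond order is meant the Wiberg bond order in the IAO basis, by charge the IAO charge, at B3LYP-D3(BJ)/def2-SVP. On position along the path, the transition state is early in both paths. Beside that, the two paths are about the same in the mean share of their change in bond order that the two forming bonds have made, the charge on C2 and the charge on N1, all at the transition state. The paths part on one measure, where the synchronicity at the transition state of the methyl-bearing carbon at carbon path, 0.86, is larger than that at the transition state of the methyl-bearing carbon at nitrogen path, 0.79. The alkene carbons can be compared as well. The path that joins N1 to C6 has C7 with a charge of -0.16 e at the transition state of the methyl-bearing carbon at nitrogen path and C6 with a charge of 0.05 e. The path that joins N1 to C7 has C7 with a charge of -0.12 e at the transition state of the methyl-bearing carbon at carbon path and C6 with a charge of 0.01 e.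

The two products stand at the end of these paths. The reaction energy in electronic energy between the separate, relaxed molecules of the two sides at ωB97M-V/def2-TZVP//B3LYP-D3(BJ)/def2-SVP in the gas phase on the methyl-bearing carbon at nitrogen path, -67.8 kcal/mol, and that on the methyl-bearing carbon at carbon path, -67.2 kcal/mol, are about the same. The barriers can also be read at the level used for the geometries, where the barrier in electronic energy above the separated molecules at B3LYP-D3(BJ)/def2-SVP in the gas phase on the methyl-bearing carbon at carbon path, 8.3 kcal/mol, is higher than that on the methyl-bearing carbon at nitrogen path, 6.7 kcal/mol.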